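Two molecules meet on the left of this drawing: `CCC[NH2+:4][BH3-:7].C[C:9](c1ncco1)=[O:2]>>CCC[NH:4][BH2:7].C[C@@H:9](c1ncco1)[OH:2]`. N4 carries a propyl group, H4 and a further hydrogen, and it is bonded to B7. B7 carries H7 and two further hydrogens. C9 is a ketone carbon with a methyl group on one side and an oxazole ring on the other, and O2 is double-bonded to it.

As drawn, from left to right, this step is a transfer of two hydrogens from an amine borane to a carbonyl group. B7-H7 breaks, H4-N4 breaks, H7-C9 forms and H4-O2 forms. C9-O2 drops to a single bond.

The forecaster pictured both hydrogens moving at once in one cyclic arrangement. It reasoned that the hydrogen on boron should be negatively polarised and the hydrogen on nitrogen positively polarised, and that the carbonyl should offer the matching carbon and oxygen. The forecaster argued that the methyl group and the oxazole ring should make the ketone less electrophilic than an aldehyde, and that conjugation with the ring should raise the barrier. The forecaster judged that the boron-hydrogen bond would be fairly strong, and that the need for both hydrogens to arrive together should push the barrier up. The forecaster reasoned that adding two hydrogens to a carbonyl should release energy, and that giving up the two hydrogens from the amine borane should help mildly.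

The level is ωB97M-V/def2-TZVP//B3LYP-D3(BJ)/def2-SVP in the gas phase, the energies are given in electronic energy and a barrier is counted from the separated molecules, unless something else is named. The calculation puts the climb at a barrier of 7.4 kcal/mol above the separated molecules, in electronic energy at ωB97M-V/def2-TZVP//B3LYP-D3(BJ)/def2-SVP in the gas phase. Concerning that climb, the blind forecast of 24.0 kcal/mol for the barrier in electronic energy above the separated molecules at ωB97M-V/def2-TZVP//B3LYP-D3(BJ)/def2-SVP in the gas phase lies 16.6 kcal/mol over the calculated value.

Every molecule keeps some vibration even in its lowest energy state, and zero-point energy is the energy of that leftover motion. With this term included, the climb stands at a barrier of 6.3 kcal/mol above the separated molecules, in electronic energy with zero-point energy at ωB97M-V/def2-TZVP//B3LYP-D3(BJ)/def2-SVP in the gas phase. Next comes a barrier of 5.6 kcal/mol above the separated molecules, in enthalpy at ωB97M-V/def2-TZVP//B3LYP-D3(BJ)/def2-SVP in the gas phase. Then free energy enters, with a barrier of 18.8 kcal/mol above the separated molecules, in free energy (harmonic, 1 atm) at ωB97M-V/def2-TZVP//B3LYP-D3(BJ)/def2-SVP in the gas phase. The low-mode treatment brings a barrier of 20.1 kcal/mol above the separated molecules, in free energy (low modes after Grimme, 1 atm) at ωB97M-V/def2-TZVP//B3LYP-D3(BJ)/def2-SVP in the gas phase. The standard state is the next thing to settle, with a barrier of 17.0 kcal/mol above the separated molecules, in free energy (harmonic, 1 M) at ωB97M-V/def2-TZVP//B3LYP-D3(BJ)/def2-SVP in the gas phase. Both treatments in one number give a barrier of 18.3 kcal/mol above the separated molecules, in free energy (low modes after Grimme, 1 M) at ωB97M-V/def2-TZVP//B3LYP-D3(BJ)/def2-SVP in the gas phase.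

A second starting point is the complex that the two partners form. From there the calculation has a barrier of 18.4 kcal/mol above the complex of the two partners, in electronic energy at ωB97M-V/def2-TZVP//B3LYP-D3(BJ)/def2-SVP in the gas phase. The free-energy count from that start gives a barrier of 17.7 kcal/mol above the complex of the two partners, in free energy (harmonic, 1 atm) at ωB97M-V/def2-TZVP//B3LYP-D3(BJ)/def2-SVP in the gas phase. Counted from the complex of the two partners the barrier in electronic energy at B3LYP-D3(BJ)/def2-SVP in the gas phase is 14.0 kcal/mol higher than counted from the separated molecules. One caution: in a basis of this size each partner borrows the other's basis functions once the two are close, which lowers the complex and the transition state by a few kcal/mol against the separated molecules (basis-set superposition).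

Now for where the step leads. The path ends with a -13.9 kcal/mol reaction energy between the minima at the two ends of the path, in electronic energy at ωB97M-V/def2-TZVP//B3LYP-D3(BJ)/def2-SVP in the gas phase. The geometry level assigns a -11.9 kcal/mol reaction energy between the minima at the two ends of the path, in electronic energy at B3LYP-D3(BJ)/def2-SVP in the gas phase. The fully separated molecules give a -20.4 kcal/mol reaction energy between the separate, relaxed molecules of the two sides, in electronic energy at ωB97M-V/def2-TZVP//B3LYP-D3(BJ)/def2-SVP in the gas phase. The blind forecast of -18.0 kcal/mol for the reaction energy in electronic energy between the separate, relaxed molecules of the two sides at ωB97M-V/def2-TZVP//B3LYP-D3(BJ)/def2-SVP in the gas phase lies 2.4 kcal/mol over the calculated value.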